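`C[N:9]=[N+:1]=[N-:4].CC(C)OC[C:5]#[CH:6]`

Let me start with what is drawn. The azide carries a methyl group on N9. Its chain ends at N4, which bears nothing else and holds the formal negative charge, while N1 in the middle holds the formal positive charge. The alkyne has two carbons: C6 carries only its hydrogen, and C5 carries a methylene group that leads through an oxygen to an isopropyl group. The full reaction is `C[N:9]=[N+:1]=[N-:4].CC(C)OC[C:5]#[CH:6]>>CC(C)OC[c:5]1[n:4][n:1][n:9](C)[cH:6]1`. As drawn, from left to right, this step is a 1,3-dipolar cycloaddition of an azide to an alkyne.

Reading the labels, I see two new bonds: N9-C6 forms, and N4-C5 forms. So the nitrogen with the methyl group joins the carbon with the hydrogen, and the end nitrogen joins the carbon with the side chain. The product ring has five members: C5, N4, N1, N9 and C6. The methyl group stays on N9, and the methylene group stays on C5. I commit to that and go on.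

Now the energies. At the saddle point the reacting atoms form a ring of five atoms. The saddle point and the minima on both sides were optimised at B3LYP-D3(BJ)/def2-SVP. Every other level I use is a single point on those geometries. That leaves me three questions. How high is the barrier at the geometry's own level? What do the other two levels give? How far does each of them stand from the geometry's own level?

I fix my terms now. Unless the sentence names something else, read every energy as electronic energy at B3LYP-D3(BJ)/def2-SVP in the gas phase and every barrier as measured from the separated molecules. The climb to the saddle point is a barrier that comes to 12.7 kcal/mol in electronic energy above the separated molecules at B3LYP-D3(BJ)/def2-SVP in the gas phase. The step as a whole carries a reaction energy that comes to -77.0 kcal/mol in electronic energy between the separate, relaxed molecules of the two sides at B3LYP-D3(BJ)/def2-SVP in the gas phase. That is my reference, and I write it down.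

Next I keep the structures untouched. This saddle point has a barrier that comes to 18.4 kcal/mol in electronic energy above the separated molecules at M06-2X/6-311+G(d,p)//B3LYP-D3(BJ)/def2-SVP in the gas phase. The step as a whole has a reaction energy that comes to -76.5 kcal/mol in electronic energy between the separate, relaxed molecules of the two sides at M06-2X/6-311+G(d,p)//B3LYP-D3(BJ)/def2-SVP in the gas phase. From B3LYP-D3(BJ)/def2-SVP to M06-2X/6-311+G(d,p)//B3LYP-D3(BJ)/def2-SVP the barrier, counted from the separated molecules, rises by 5.7 kcal/mol; both barriers are in electronic energy in the gas phase.

Last, I keep the structures untouched once again. Here the saddle point has a barrier that comes to 16.6 kcal/mol in electronic energy above the separated molecules at ωB97X-D/def2-SVP//B3LYP-D3(BJ)/def2-SVP in the gas phase. For the whole step I get a reaction energy that comes to -84.1 kcal/mol in electronic energy between the separate, relaxed molecules of the two sides at ωB97X-D/def2-SVP//B3LYP-D3(BJ)/def2-SVP in the gas phase. From B3LYP-D3(BJ)/def2-SVP to ωB97X-D/def2-SVP//B3LYP-D3(BJ)/def2-SVP the barrier, counted from the separated molecules, rises by 3.9 kcal/mol; both barriers are in electronic energy in the gas phase.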